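`O=c1o[cH:9][cH:2][cH:5][cH:1]1.Cc1ccc([CH:4]=[CH2:3])cc1>>Cc1ccc([C@H:4]2[C@@H:1]3C(=O)O[C@@H:9]([CH:2]=[CH:5]3)[CH2:3]2)cc1`

`O=c1o[cH:9][cH:2][cH:5][cH:1]1.CC(=O)N(C)[CH:4]=[CH2:3]>>CC(=O)N(C)[C@@H:4]1[C@H:1]2C(=O)O[C@H:9]([CH:2]=[CH:5]2)[CH2:3]1`

Read from left to right, both reactions drawn here are of one class: each is a Diels-Alder reaction of a 2-pyrone with an alkene.

Notes to self on this pair. Same in both reactions: the pyrone, a ring with an oxygen atom in it and a carbonyl group beside that oxygen. Its diene stretch runs C9, C2, C5, C1; C9 is bonded to the ring oxygen, C1 to the carbonyl carbon. Also the same: the alkene unit of the partner, C4 doubly bonded to C3, with C3 a methylene end. Two bonds form in each reaction, C1-C4 and C9-C3, and no bond breaks as drawn. C4-C3 drops to a single bond, C1-C5 drops to a single bond, C2-C9 drops to a single bond, and C5-C2 rises to a double bond.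

What differs is one group, and it sits directly on C4, a reacting atom that takes a new bond. In the 4-methylphenyl member that group is a benzene ring with a methyl group para to C4. In the acetyl(methyl)amino member it is a nitrogen bonded to C4 that also bears a methyl group and an acetyl group.

Products: each is a bicyclic lactone. C1 and C9 are the bridgeheads, joined by three bridges: the carbonyl carbon with the ring oxygen, C5 and C2 with their double bond, and C4 and C3, now singly bonded.

For either member a barrier is the height above the separated molecules; electronic energy and the level B3LYP-D3(BJ)/def2-SVP apply to every barrier here; no structure is optimised anew in the solvent model: the geometries are the gas-phase ones; no lower barrier is named where the two lie within 1.0 kcal/mol. The 4-methylphenyl member comes to a barrier of 13.3 kcal/mol in the gas phase, the acetyl(methyl)amino member to one of 16.2 kcal/mol; between the two lies a gap of 2.9 kcal/mol, the 4-methylphenyl member being the lower. In a conductor-like polarizable continuum model of acetonitrile the barrier is 13.3 kcal/mol for the 4-methylphenyl member and 15.6 kcal/mol for the acetyl(methyl)amino member: the two lie 2.3 kcal/mol apart, and the 4-methylphenyl member has the lower barrier. Set against the gas phase, the conductor-like model of acetonitrile moves the 4-methylphenyl member's barrier by 0.0 kcal/mol and the acetyl(methyl)amino member's by -0.6 kcal/mol: the gap (the acetyl(methyl)amino member's barrier less the 4-methylphenyl member's) goes from +2.9 kcal/mol to +2.3 kcal/mol and so moves by 0.6 kcal/mol. Across 178 counted pairs of 125 reactions in this class, the median size of a barrier's move is 0.6 kcal/mol, that of a gap's move 0.7 kcal/mol; 1.2 kcal/mol or less is the move of eight gaps in ten; 128 of the pairs have a gap that is called in the gas phase: in the conductor-like model of acetonitrile the order is kept in 111 of these, turned round in none and too close to call in 17; the count takes in this pair too. With a further pair of the class in view, the gap in the conductor-like model of acetonitrile is usually found within 1.2 kcal/mol of the gap in the gas phase; a single barrier moves no further here than a gap: 0.6 kcal/mol in the median against 0.7 kcal/mol; these numbers leave aside how near the continuum model comes to the truth. The gap of this pair moves by 0.6 kcal/mol, which lies within the 1.2 kcal/mol that covers eight cases of ten; and the order stands: the lower barrier is the 4-methylphenyl member's in the gas phase and in the conductor-like model of acetonitrile.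

How often such an estimate holds was counted on some computed cases of the class; for further cases it may hold less often.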